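Let us start where the forecaster started, with the two drawings alone. The forecaster pictured a cycloaddition in which the five-membered ring supplies four carbons and the enal supplies its carbon-carbon double bond. Before we go on we fix the names: partner A is `Br[c:6]1[cH:8][cH:5][cH:7]o1`, which bears C5, C6, C7 and C8, and partner B is `[CH2:3]=[CH:9]C=O`, which bears C3 and C9. As drawn, C6 bears the bromine, C7 is the other carbon next to the ring oxygen, C3 is the methylene end of the enal and C9 bears the aldehyde group. The new bonds are C6-C3 and C7-C9, and in the product the ring oxygen bridges C6 and C7.

Now the reasoning toward the lengths. The forecaster reasoned that the enal is polarized, with C3 as its most engaged site and C9 trailing. It expected the contact at C3 to be the short one, and it expected the contact at C9 to be clearly stretched. The forecaster thought that the bromine on C6 might lengthen the bond there a little, but that this would not reverse the order of the two bonds.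

Then the height of the climb. The forecaster argued that the five-membered ring should be a reluctant four-carbon partner, since it would have to give up its cyclic conjugation. It expected a barrier above that of an open-chain diene, and it thought that the endo, s-cis contact of the carbonyl group would only partly make up for that. As to where the saddle point sits, the forecaster judged that the energy released would be limited, so the transition state should lie roughly midway along the path.

So much for the whiteboard guesswork; now we turn to the optimised saddle point, where the reacting atoms form a ring of six. We begin with the bond at the bromine-bearing carbon, and the structure has C6-C3 at 1.91 Å at the transition state. The forecast of 2.15 Å for C6-C3 was 0.24 Å too long. At the other end of the ring the geometry shows C7-C9 at 2.50 Å. On that second distance, the forecast of 2.55 Å for C7-C9 was 0.05 Å too long, which counts as a hit.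

How far have the two bonds come in electronic terms? One convention first: by bond order is meant the Wiberg bond order in the IAO basis, by charge the IAO charge, at B3LYP-D3(BJ)/def2-SVP. With that settled, C6-C3 stands at 56% of its change in bond order at the transition state, while C7-C9 stands at 26% of its change in bond order. Averaged over both, the two forming bonds have made 41% of their change in bond order on average. Regarding the place of the saddle point on the path, the blind forecast that the transition state would be central holds: this is a central transition state.

What remains is the energy, and here too we state our bookkeeping once: barriers are counted from the separated molecules; unless something else is named they are given in electronic energy, in the gas phase, at ωB97M-V/def2-TZVP//B3LYP-D3(BJ)/def2-SVP. The climb to this saddle point comes out as a barrier of 17.6 kcal/mol in electronic energy above the separated molecules at ωB97M-V/def2-TZVP//B3LYP-D3(BJ)/def2-SVP in the gas phase. For the height, then, the blind forecast of 19.0 kcal/mol for the barrier in electronic energy above the separated molecules at ωB97M-V/def2-TZVP//B3LYP-D3(BJ)/def2-SVP in the gas phase was 1.4 kcal/mol too high, which counts as a hit.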